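`CC(=O)[CH:1]=[N+:2]=[N-:3].COC[C:7](C)=[CH2:4]`

Student: I have one saddle point for this cycloaddition and four levels of theory; how high is the barrier at each of them?

Tutor: Begin with the ring in which the bonds change. At the saddle point the reacting atoms C1, N2, N3, C4 and C7 form a ring of five atoms, and the acetyl carbonyl group there is s-trans to the C1-N2 bond. Three of these atoms come from the diazo compound `CC(=O)[CH:1]=[N+:2]=[N-:3]`, where C1 bears the acetyl group and N3 is the terminal nitrogen. The other two come from the alkene `COC[C:7](C)=[CH2:4]`, where C7 bears a methyl group and the methoxymethyl group, while C4 is the methylene end.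

Now read the product, `COC[C@:7]1(C)[C@@H:1](C(C)=O)[N:2]=[N:3][CH2:4]1`. C1-C7 forms and N3-C4 forms, two new bonds that close the ring. C1-N2 drops to a single bond, and C7-C4 drops to a single bond. The whole step is `CC(=O)[CH:1]=[N+:2]=[N-:3].COC[C:7](C)=[CH2:4]>>COC[C@:7]1(C)[C@@H:1](C(C)=O)[N:2]=[N:3][CH2:4]1`.

The saddle point and the minima on both sides were optimised at B3LYP-D3(BJ)/def2-SVP in the gas phase. Each of the other three levels is a single point on those optimised structures, one for every structure. That leaves these questions. What does the change of level do to the barrier? By how much does it differ in each case? And what is the reaction energy at each of the four?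

To speak of energies we need a convention: what follows is electronic energy at B3LYP-D3(BJ)/def2-SVP in the gas phase wherever nothing else is named, with each barrier counted from the separated molecules.

Take the shifts before the barriers, beginning with the level that shares its functional name with the geometry's own. In the calculation, going from B3LYP-D3(BJ)/def2-SVP to B3LYP/6-31G(d)//B3LYP-D3(BJ)/def2-SVP, in electronic energy in the gas phase, raises the barrier, counted from the separated molecules, by 8.0 kcal/mol (this shift includes the effect of dropping the dispersion correction). For the next level, going from B3LYP-D3(BJ)/def2-SVP to M06-2X/6-311+G(d,p)//B3LYP-D3(BJ)/def2-SVP, in electronic energy in the gas phase, raises the barrier, counted from the separated molecules, by 3.5 kcal/mol. For the remaining one, going from B3LYP-D3(BJ)/def2-SVP to PBE0-D3(BJ)/def2-TZVP//B3LYP-D3(BJ)/def2-SVP, in electronic energy in the gas phase, raises the barrier, counted from the separated molecules, by 2.5 kcal/mol.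

Now the barriers themselves, in the same order of levels. The starting value is a 16.5 kcal/mol barrier in electronic energy above the separated molecules at B3LYP-D3(BJ)/def2-SVP in the gas phase. The single points on the optimised structures then yield a 24.5 kcal/mol barrier in electronic energy above the separated molecules at B3LYP/6-31G(d)//B3LYP-D3(BJ)/def2-SVP in the gas phase. Next in the order stands a 20.0 kcal/mol barrier in electronic energy above the separated molecules at M06-2X/6-311+G(d,p)//B3LYP-D3(BJ)/def2-SVP in the gas phase. The series of barriers closes with a 19.0 kcal/mol barrier in electronic energy above the separated molecules at PBE0-D3(BJ)/def2-TZVP//B3LYP-D3(BJ)/def2-SVP in the gas phase.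

The reaction energies answer the last question, again in that order. The geometry's own level has a -27.1 kcal/mol reaction energy in electronic energy between the separate, relaxed molecules of the two sides at B3LYP-D3(BJ)/def2-SVP in the gas phase. Computed next is a -21.2 kcal/mol reaction energy in electronic energy between the separate, relaxed molecules of the two sides at B3LYP/6-31G(d)//B3LYP-D3(BJ)/def2-SVP in the gas phase. The third entry is a -31.8 kcal/mol reaction energy in electronic energy between the separate, relaxed molecules of the two sides at M06-2X/6-311+G(d,p)//B3LYP-D3(BJ)/def2-SVP in the gas phase. The fourth is a -30.4 kcal/mol reaction energy in electronic energy between the separate, relaxed molecules of the two sides at PBE0-D3(BJ)/def2-TZVP//B3LYP-D3(BJ)/def2-SVP in the gas phase.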